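How high is the barrier when the pyridone shuttles two protons on this adduct, and where do those protons stand at the saddle point?

Let us begin with what the forecaster could see: the structures on both sides and the bonds that change, with none of the calculated numbers in view. The reaction, as drawn, is this: `O=C1O[C@H](C(=O)OCC)[C@@H]([C@H]([C@](OC)([NH2+:9]CCC)[O-:10])CC(=O)OCC)c2c1cc(c(O)c2O)O.[nH:4]1cccc[c:2]1=[O:3]>>Oc1c(c2c(cc1O)C(=O)O[C@@H]([C@H]2[C@H]([C@@](OC)([OH:10])[NH:9]CCC)CC(=O)OCC)C(OCC)=O)O.[OH:3][c:2]1cccc[n:4]1`

Read the left side slowly. In the substrate, N9 is a positively charged nitrogen bearing H9, O10 is a negatively charged oxygen, and both are bonded to one carbon that also carries a methoxy group. In the pyridone, N4 bears H4 and C2 carries O3. O10-H4 and H9-O3 form, while N9-H9 and N4-H4 break. In the products, the former H4 is bonded to O10 and the former H9 to O3.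

As drawn, the step is a proton relay through 2-pyridone that turns a zwitterionic tetrahedral adduct into the neutral one.

Now for the forecast. The forecaster reasoned that separated charges on atoms bonded to the same carbon would be very unfavourable in the gas phase. It reasoned that neutralising this pair should release much energy even after paying for what it mistook for the less stable tautomer, the hydroxypyridine, which in the gas phase is slightly more stable than the pyridone. The forecaster concluded that the step should be strongly downhill with an early transition state.

On the two protons, the forecaster reasoned that the alkoxide oxygen O10 should take H4 first. Negative charge should then build on the pyridone and make O3 more basic, with H9 following. H9 should still belong to N9 in the transition structure, on a stretched bond. The link between H9 and O3 should remain long for a proton in an early position.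

Now the calculation, taking one thing at a time.

The energies and coordinates come from a neural network potential, OrbMol v2. The zero is the minimum on the reactant side, in gas-phase electronic energy; at the start of the path the molecules form a single complex.

For this relay, the computation finds a 5.6 kcal/mol barrier. The blind guess of 3.0 kcal/mol for the barrier proved 2.6 kcal/mol too low. This step carries a reaction energy of -1.2 kcal/mol, between the minima at either end, the products lying together as one complex. At this level and between these minima, the step is less downhill than forecast. Only one starting conformer and arrangement of the partners was followed.

Next come the geometries, beginning with the two protons in their original bonds. The optimised reactant has N9-H9 of length 1.05 Å in the path's first minimum and an N4-H4 distance of 1.04 Å at the path's reactant end. In the product, the new bonds show O10-H4 at 1.00 Å at the end of the path and an H9-O3 distance of 1.00 Å at the end of the path.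

Take H4 in the transition state. The optimised structure shows N4-H4 measuring 1.16 Å at the saddle point and an O10-H4 distance of 1.34 Å at the saddle. GFN2-xTB supplied the Wiberg bond orders. For this proton they come to an N4-H4 bond order of 0.58 at the transition state and an O10-H4 bond order of 0.30.

Now H9, on the nitrogen side. The saddle point shows N9-H9 at 1.41 Å at the transition state. The forecast of 1.18 Å for N9-H9 was 0.23 Å too short. Set beside the other proton, N9-H9 in the transition state, 1.41 Å, is longer than N4-H4, 1.16 Å. The matching figure for this bond is an N9-H9 bond order of 0.30 in the transition state.

Around O3, the calculation finds an O3-C2 bond order of 1.27 and an H9-O3 bond order of 0.56. On the oxygen side of H9, the structure has an H9-O3 distance of 1.12 Å at the transition state. The guess of 1.38 Å for H9-O3 lay 0.26 Å too long. The forecast that H4 would move first did not hold, as H9 is further along at the saddle point. The potential approximates ωB97M-V in def2-TZVPD. The energy of the saddle point was lowered by three tenths of a kcal/mol, a correction fitted to DFT on similar steps. Electronic energies hold no zero-point energy, while a hydrogen moves in this step. A hydrogen bond that is not drawn joins a hydroxyl hydrogen of the substrate to O10 at all three points.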